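In `C[Si](C)(C)O[C:5]1=[CH:2][CH:9]=[CH:8][CH2:4][S:1]1>>C[Si](C)(C)O[C:5](/[CH:2]=[CH:9]\[CH:8]=[CH2:4])=[S:1]`, a trimethylsilyloxy group sits on C5, a ring carbon bonded directly to the sulfur atom S1. The oxygen of that group links C5 to a silicon carrying three methyl groups. The other neighbour of S1 is C4, a methylene carbon with two hydrogens and no further group. C2, C9 and C8 carry one hydrogen each. The starting molecule is a ring of six atoms, five carbons and one sulfur. Two carbon-carbon double bonds stand in it, C2-C5 and C8-C9, and C4 is the one saturated carbon of the ring, lying between S1 and C8. S1-C4 breaks, and the ring opens to a chain. The sulfur has C5 as its one remaining partner: S1-C5 rises to a double bond, and C5 now bears that sulfur, the silyloxy oxygen and the chain. At the other end, C4-C8 rises to a double bond, and C4 becomes a methylene end. Between them, C9-C2 rises to a double bond, and C2-C5 and C8-C9 each drop to a single bond.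

As drawn, this reaction is a six-electron ring opening of a 2H-thiopyran, in which the bond from sulfur to the saturated ring carbon breaks, to an open-chain thiocarbonyl compound with a cis middle double bond; a card (the numbers of one class's reactions, counted together) of that class is counted over 37 such reactions that we have computed ourselves; without exception they start from 2,2-dimethyl-2H-thiopyran, a 2,2-dimethyl-2H-thiopyran with one further group at position 3, 4, 5 or 6, or a 2H-thiopyran whose only group stands at position 6. Measured from the minimum at the reactant end of the path, every barrier here is an electronic energy at ωB97M-V/def2-TZVP//B3LYP-D3(BJ)/def2-SVP in the gas phase. 31.6 kcal/mol is the card's median barrier, and 30.2 kcal/mol to 32.4 kcal/mol holds eight of ten of its barriers. For a member left out, the estimate by the others' median lies 1.2 kcal/mol from its calculated barrier on the mean; it comes within two kcal/mol for 89% of the members. Without this reaction in the count the card's median, its estimate, is 31.6 kcal/mol. For this reaction the calculation gives a barrier of 26.5 kcal/mol. Of the card's barriers eight in ten fill a range, and this one lies under its lower end. By 5.1 kcal/mol the estimate is too high: a miss larger than the card's mean error, 1.2 kcal/mol. At the saddle point, S1-C4 measures 2.61 Å to 2.70 Å in eight of ten of the card's reactions, 2.65 Å by the card's estimate and 2.44 Å in the calculation.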